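The forecaster had the drawn structures, the bonds that change, the level, the medium and the question, and it saw no number from the calculation. The reaction as drawn is `N#CC[N:1]=[N+:7]=[N-:3].CC(=O)OC[C:9]1=[CH:8]CCC1>>CC(=O)OC[C@:9]12CCC[C@H:8]1[N:3]=[N:7][N:1]2CC#N`.

As drawn, from left to right, this step is a 1,3-dipolar cycloaddition of an azide to an alkene.

Here partner A is `N#CC[N:1]=[N+:7]=[N-:3]`, which bears N1, N3 and N7, and partner B is `CC(=O)OC[C:9]1=[CH:8]CCC1`, which bears C8 and C9. Reading the drawing, partner A is a chain of three nitrogens with N7 in the middle, N3 at the free end and N1 at the end that carries a methylene with the cyano group on it. Partner B is a five-membered carbon ring with its double bond between C8 and C9. C8 carries one hydrogen, while C9 carries a methylene that leads to the ester group. Two new bonds are needed, N1-C9 and N3-C8, and they close a new ring of five atoms: N1, N7, N3, C8 and C9. This ring shares the C8-C9 edge with the carbon ring. In the product, C9-C8 drops to a single bond, and so does N1-N7.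

The forecaster reasoned that an addition to an unactivated alkene would be sluggish. It thought that the cyano group would help the azide only mildly because a methylene would insulate it. The forecaster argued that the N1-C9 contact would cost extra because C9 would become a quaternary carbon and N1 would also carry a substituent. The forecaster judged that the cyano group and the ring would offset only part of this cost. The forecaster guessed a figure for the barrier above the complex of the two partners. It guessed a length for each of the two forming bonds. N3-C8 was expected to be the shorter bond, and N1-C9 was expected to be the longer one. The transition state was expected to be neither early nor late but central.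

From here on the calculation speaks, and the cost of the climb comes up first. Throughout the text, unless something else is named, barriers are counted from the complex of the two partners and given in electronic energy with zero-point energy, in the gas phase, at ωB97M-V/def2-TZVP//B3LYP-D3(BJ)/def2-SVP. For this step, one set of structures, the saddle point and the minima on both sides as optimised at B3LYP-D3(BJ)/def2-SVP, gives a barrier in electronic energy with zero-point energy above the complex of the two partners in the gas phase of 19.3 kcal/mol at B3LYP-D3(BJ)/def2-SVP, 21.7 kcal/mol at M06-2X/6-31G(d), 23.3 kcal/mol at ωB97X-D/6-311+G(d,p), 22.7 kcal/mol at ωB97X-D/def2-SVP and 23.6 kcal/mol at ωB97M-V/def2-TZVP.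

The blind forecast of 23.0 kcal/mol for the barrier in electronic energy with zero-point energy above the complex of the two partners at ωB97M-V/def2-TZVP//B3LYP-D3(BJ)/def2-SVP in the gas phase proved 0.6 kcal/mol too low, which counts as a hit.

The other end of the path matters as well, and there the calculation has a -26.8 kcal/mol reaction energy between the minima at the two ends of the path, in electronic energy with zero-point energy at ωB97M-V/def2-TZVP//B3LYP-D3(BJ)/def2-SVP in the gas phase.

What happens once a solvent surrounds the molecules? At B3LYP-D3(BJ)/def2-SVP, in electronic energy, the SMD (solvation model based on density) continuum model of toluene in place of the gas phase raises the barrier, counted from the separated molecules, by 1.2 kcal/mol. For the polar medium, at B3LYP-D3(BJ)/def2-SVP, in electronic energy, the SMD (solvation model based on density) continuum model of acetonitrile in place of the gas phase raises the barrier, counted from the separated molecules, by 2.5 kcal/mol.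

The frontier orbitals of the two partners come next. Partner B has the HOMO of partner B at -6.6 eV at B3LYP-D3(BJ)/def2-SVP, and partner A has the LUMO of partner A at -1.6 eV at B3LYP-D3(BJ)/def2-SVP. The opposite pairing has the HOMO of partner A at -7.9 eV at B3LYP-D3(BJ)/def2-SVP and the LUMO of partner B at 0.1 eV at B3LYP-D3(BJ)/def2-SVP. Set side by side, the gap from the HOMO of partner B to the LUMO of partner A at B3LYP-D3(BJ)/def2-SVP, 5.0 eV, is smaller than the gap from the HOMO of partner A to the LUMO of partner B at B3LYP-D3(BJ)/def2-SVP, 7.9 eV.

Now for the geometry, starting from the finished ring, which gives a yardstick for the two new bonds. The product has N1-C9 measuring 1.48 Å at the product end of the path and N3-C8 measuring 1.48 Å.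

At the saddle point, the optimised structure has N1-C9 measuring 2.22 Å at the transition state.

The forecast of 2.35 Å for N1-C9 proved 0.13 Å too long, which counts as a hit.

The contact at the other end of the azide comes out with N3-C8 measuring 2.13 Å.

The forecast of 2.10 Å for N3-C8 proved 0.03 Å too short, which counts as a hit.

Distances are one ruler, and electrons give another. Here charges are IAO charges and bond orders are Wiberg bond orders in the IAO basis, at B3LYP-D3(BJ)/def2-SVP. The two atoms at the substituted end start and arrive like this: N1 carries -0.29 e on N1 at the reactant end of the path and -0.23 e on N1 at the transition state. Its partner atom has -0.01 e on C9 at the reactant end of the path and 0.04 e on C9 at the transition state.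

How much of the new ring exists at the top of the climb? The two new contacts stand at a bond order of 0.28 for N1-C9 and a bond order of 0.36 for N3-C8. Within the old framework, the saddle point has a bond order of 1.41 for N1-N7, a bond order of 1.50 for C9-C8 and a bond order of 2.09 for N7-N3. Put as progress, N1-C9 has made 29% of its change in bond order, and N3-C8 has made 36% of its change in bond order. For the pair, the two forming bonds have made 33% of their change in bond order on average. Over the whole path, along the path the bonds change in one stage.

That leaves the look of the transition state. The blind forecast that the transition state would be central does not hold: the saddle point is early.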